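`C[n:3]1[n:8][n:1][c:9](-c2ccccc2C=O)[n:7]1`

Two bonds have to be broken, C9-N1 and N3-N8, and no bond joins atoms that stand apart in the reactant; the reaction as drawn is `C[n:3]1[n:8][n:1][c:9](-c2ccccc2C=O)[n:7]1>>C[N-:3][N+:7]#[C:9]c1ccccc1C=O.[N:8]#[N:1]`. The step drawn here, read from left to right, is a loss of dinitrogen from a 2-substituted tetrazole to a nitrile imine. The reactant `C[n:3]1[n:8][n:1][c:9](-c2ccccc2C=O)[n:7]1` is built on a five-membered ring of four nitrogen atoms and one carbon atom. Read round this ring, N3 is joined to N8, N8 to N1, N1 to C9, C9 to N7, and N7 back to N3. A methyl group is attached to N3. C9 carries a benzene ring, and the ring carbon next to the point of attachment bears an aldehyde group. The two breaks open the five-membered ring and divide it into two molecules. N8 and N1 make up the small product `[N:8]#[N:1]`, dinitrogen, in which N8-N1 is drawn as a triple bond. The other product `C[N-:3][N+:7]#[C:9]c1ccccc1C=O` holds the open chain of N3, N7 and C9. In it, C9-N7 is drawn as a triple bond, N7 bears a formal positive charge, and the methyl-bearing N3 bears a formal negative charge. The energies are electronic, in the gas phase; a reaction energy is the difference between the separate, relaxed molecules of the two sides; the two levels differ in how the energy is computed, not in the structures: the geometries are those of B3LYP-D3(BJ)/def2-SVP. This step's reaction energy reads 18.8 kcal/mol at B3LYP/def2-SVP and 22.6 kcal/mol at B3LYP-D3(BJ)/def2-SVP; that is a shift of +3.8 kcal/mol. Over 274 counted steps of this class, shifts run from +2.9 kcal/mol to +4.3 kcal/mol in eight cases of ten, with a median of +3.6 kcal/mol; this step is among those counted and lies inside that span. With a further step of this class in hand, add 3.6 kcal/mol to its reaction energy at B3LYP/def2-SVP to estimate the one at B3LYP-D3(BJ)/def2-SVP, usually to within 0.7 kcal/mol (how far that span reaches from its median); the margin is on the shift between the two levels alone, not on how accurate either level is. Applied to this step, the rule turns 18.8 kcal/mol into 22.4 kcal/mol (plus 3.6 kcal/mol); the value computed at B3LYP-D3(BJ)/def2-SVP is 22.6 kcal/mol; the difference, 0.2 kcal/mol, is inside the margin.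

How often such an estimate holds was counted on some computed cases of the class; for further cases it may hold less often.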